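`C[C:9](c1ccccc1)=[N+:7]=[N-:1].[CH:8]#[CH:3]`

Two bonds have to be made here: C9-C8 forms and N1-C3 forms. The partners are the diazo compound `C[C:9](c1ccccc1)=[N+:7]=[N-:1]` and acetylene, `[CH:8]#[CH:3]`. C9 carries a methyl and a phenyl group and is joined to N7, which in turn is joined to the terminal N1. The two ends of that three-atom unit, C9 and N1, each take one carbon of the alkyne. Along the way C9-N7 drops to a single bond, and C8-C3 goes from triple to double. The product `C[C@:9]1(c2ccccc2)[N:7]=[N:1][CH:3]=[CH:8]1` is a five-membered heterocycle in which C9 has four different neighbours. At the saddle point the reacting atoms form a ring of five atoms. All structures were optimised at B3LYP-D3(BJ)/def2-SVP in the gas phase, and every other level was applied as a single point to those structures.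

What a bench chemist wants to learn from this is plain. How high is the barrier, and how much does the answer depend on the level named beside it? A word on conventions comes before any energy: unless something else is named, an energy here is an electronic energy at B3LYP-D3(BJ)/def2-SVP in the gas phase, and a barrier is counted from the separated molecules.

The shifts come next, starting with the level that keeps the basis set of the geometry. In electronic energy in the gas phase, the change from B3LYP-D3(BJ)/def2-SVP to B3LYP/def2-SVP//B3LYP-D3(BJ)/def2-SVP raises the barrier, counted from the separated molecules, by 6.2 kcal/mol. What happens with the other hybrid in that same basis set? In electronic energy in the gas phase, the change from B3LYP-D3(BJ)/def2-SVP to PBE0-D3(BJ)/def2-SVP//B3LYP-D3(BJ)/def2-SVP moves the barrier, counted from the separated molecules, by 0.9 kcal/mol, which counts as about the same. With the triple-zeta basis set, in electronic energy in the gas phase, the change from B3LYP-D3(BJ)/def2-SVP to PBE0-D3(BJ)/def2-TZVP//B3LYP-D3(BJ)/def2-SVP moves the barrier, counted from the separated molecules, by 0.7 kcal/mol, which counts as about the same. Two further levels remain. In electronic energy in the gas phase, the change from B3LYP-D3(BJ)/def2-SVP to M06-2X/def2-TZVP//B3LYP-D3(BJ)/def2-SVP raises the barrier, counted from the separated molecules, by 4.8 kcal/mol. In electronic energy in the gas phase, the change from B3LYP-D3(BJ)/def2-SVP to ωB97X-D/def2-TZVP//B3LYP-D3(BJ)/def2-SVP raises the barrier, counted from the separated molecules, by 5.1 kcal/mol.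

Now the barriers themselves, in that order. The geometry's own level yields an 11.6 kcal/mol barrier in electronic energy above the separated molecules at B3LYP-D3(BJ)/def2-SVP in the gas phase. The calculation then finds a 17.9 kcal/mol barrier in electronic energy above the separated molecules at B3LYP/def2-SVP//B3LYP-D3(BJ)/def2-SVP in the gas phase. After it stands a 10.8 kcal/mol barrier in electronic energy above the separated molecules at PBE0-D3(BJ)/def2-SVP//B3LYP-D3(BJ)/def2-SVP in the gas phase, and next to that a 12.3 kcal/mol barrier in electronic energy above the separated molecules at PBE0-D3(BJ)/def2-TZVP//B3LYP-D3(BJ)/def2-SVP in the gas phase. The single points close with a 16.4 kcal/mol barrier in electronic energy above the separated molecules at M06-2X/def2-TZVP//B3LYP-D3(BJ)/def2-SVP in the gas phase and a 16.7 kcal/mol barrier in electronic energy above the separated molecules at ωB97X-D/def2-TZVP//B3LYP-D3(BJ)/def2-SVP in the gas phase.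

How much energy is set free once the ring is closed? For the geometry's own level the computed answer is a reaction energy in electronic energy between the separate, relaxed molecules of the two sides at B3LYP-D3(BJ)/def2-SVP in the gas phase that comes to -49.6 kcal/mol. The single points supply a reaction energy in electronic energy between the separate, relaxed molecules of the two sides at B3LYP/def2-SVP//B3LYP-D3(BJ)/def2-SVP in the gas phase that comes to -43.8 kcal/mol. Then come a reaction energy in electronic energy between the separate, relaxed molecules of the two sides at PBE0-D3(BJ)/def2-SVP//B3LYP-D3(BJ)/def2-SVP in the gas phase that comes to -58.4 kcal/mol and a reaction energy in electronic energy between the separate, relaxed molecules of the two sides at PBE0-D3(BJ)/def2-TZVP//B3LYP-D3(BJ)/def2-SVP in the gas phase that comes to -55.2 kcal/mol. The remaining two entries are a reaction energy in electronic energy between the separate, relaxed molecules of the two sides at M06-2X/def2-TZVP//B3LYP-D3(BJ)/def2-SVP in the gas phase that comes to -48.1 kcal/mol and a reaction energy in electronic energy between the separate, relaxed molecules of the two sides at ωB97X-D/def2-TZVP//B3LYP-D3(BJ)/def2-SVP in the gas phase that comes to -51.7 kcal/mol.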